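`N#CC[C:9]([O:6][CH2:4][CH:8]=[CH2:2])=[CH2:1]`

Two bonds decide this case: C1-C2 forms and O6-C4 breaks, in the same step. The reactant is `C=CCOC(=C)CC#N`, an open-chain ether that also carries a cyano group; with its reacting atoms labelled, it is `N#CC[C:9]([O:6][CH2:4][CH:8]=[CH2:2])=[CH2:1]`. Oxygen O6 stands between two carbon fragments. On one side it is bonded to C9, an alkene carbon that holds the methylene end C1 through a double bond and also bears a cyanomethyl group. On the other side O6 is bonded to C4, a methylene joined to C8, and C8 holds the methylene end C2 through a second double bond. The cyanomethyl group is the one substituent on the reacting atoms, and it sits on C9; the atoms C1, C2, C4 and C8 carry hydrogens alone. Read along the chain, C1, C9, O6, C4, C8 and C2 are six consecutive atoms, and at the transition state they form a ring of six atoms with a boat shape. Around that ring the remaining bonds change as well. C9-O6 rises to a double bond and C4-C8 rises to a double bond, while C1-C9 drops to a single bond and C8-C2 drops to a single bond. The product is `C=CCCC(=O)CC#N`, labelled `N#CC[C:9](=[O:6])[CH2:1][CH2:2][CH:8]=[CH2:4]`, an isomer of the reactant and an open-chain ketone. C9 is now the carbonyl carbon and O6 its oxygen, bonded to no other carbon. The cyanomethyl group stays on C9. On its other side C9 bears a four-carbon chain: C1 stands next to the carbonyl, C2 is the second methylene, and C8 and C4 form a terminal double bond, with C4 as the methylene end.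

As drawn, this reaction is a Claisen-type [3,3]-sigmatropic rearrangement of an allyl vinyl or allyl aryl ether, sulfide or amine; a card of that class is counted over 45 such reactions that we have computed ourselves, each with a path that joins its two ends; all of them are computed here along the path that passes through a boat-shaped saddle point, and start from an allyl vinyl ether with at most one group, at position 2. Energies are electronic energies at ωB97M-V/def2-TZVP//B3LYP-D3(BJ)/def2-SVP in the gas phase; a barrier counts from the minimum at the reactant end of the path. The card's barriers have a median of 33.2 kcal/mol; eight of ten lie between 26.7 kcal/mol and 35.8 kcal/mol. How far such an estimate carries, the members show: left out in turn and given the median of the others, they are missed by 2.0 kcal/mol on the mean; for 62% of them the estimate lies within two kcal/mol. The card's estimate for this reaction, made without it, comes to 33.1 kcal/mol. Calculated, the barrier is 33.4 kcal/mol. Against the card's middle eight tenths this barrier lies inside the span. At 0.3 kcal/mol too low, the estimate's miss is smaller than the card's mean error of 2.0 kcal/mol. At the saddle point, for C1-C2 eight of ten of the card's reactions have 2.39 Å to 2.53 Å, the card estimates 2.40 Å, and the calculation gives 2.42 Å; for O6-C4 eight of ten of the card's reactions have 1.92 Å to 1.97 Å, the card estimates 1.94 Å, and the calculation gives 1.99 Å. Judged by how far the bond changes have come, the transition state is central.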